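Groups on the reacting atoms, as drawn. In the alkyne `COC(C)(C)[C:9]#[CH:6]`, the terminal carbon C6 carries one hydrogen, and the inner carbon C9 carries a saturated carbon that bears a methoxy group and two methyl groups. The methoxy oxygen stands two bonds away from C9. The partner is dimethylborane, `C[BH:8]C`: B8 carries two methyl groups and the hydrogen H8, and those three are all that is bound to boron. Neither molecule carries a formal charge.

The borane adds across the triple bond. Boron goes to the terminal carbon, where C6-B8 forms. In the same step B8-H8 breaks, and H8 moves over to the inner carbon, where C9-H8 forms. C6-C9 drops to a double bond. What is new in `COC(C)(C)/[CH:9]=[CH:6]/[B:8](C)C`: C6 now bears the dimethylboryl group beside its own hydrogen, C9 now bears the former H8 beside the carbon with the methoxy group, and boron and that carbon stand on opposite sides of the double bond.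

A card (the numbers of one class's reactions, counted together) of this reaction's class rests on 32 reactions that we have computed ourselves; each is, as drawn, a hydroboration of an alkyne by a free monomeric borane, boron and hydrogen adding to one side over four centres; these reactions all pair a terminal alkyne with dimethylborane, or methoxyethyne with catecholborane; where a reaction has more than one path, the card counts the one that forms the new stereogenic double bond in the (E) form. All energies here are electronic, at ωB97M-V/def2-TZVP//B3LYP-D3(BJ)/def2-SVP in the gas phase, and a barrier is measured from the separated molecules. With 1.6 kcal/mol as their median, eight of ten of the card's barriers fall between 0.0 kcal/mol and 3.4 kcal/mol. The card checks itself: one member is left out and estimated by the median of the rest, and so each in turn; the mean miss is 1.6 kcal/mol, and 84% of the members are met within two kcal/mol. Left out in its turn, this reaction is given 1.6 kcal/mol. Calculated, this reaction's barrier is -0.4 kcal/mol. The minus sign means that the saddle point lies below the separated molecules, which first bind to a complex. This reaction's barrier falls under the lower end of the span of eight of ten of the card's barriers. At 2.0 kcal/mol too high, the estimate's miss is about as large as the card's mean error of 1.6 kcal/mol. At the saddle point, C6-B8: between 1.74 Å and 1.82 Å in eight of ten of the card's reactions, 1.77 Å by the card's estimate, 1.85 Å in the calculation; C9-H8: between 1.85 Å and 1.97 Å in eight of ten of the card's reactions, 1.87 Å by the card's estimate, 1.98 Å in the calculation; B8-H8: between 1.23 Å and 1.25 Å in eight of ten of the card's reactions, 1.25 Å by the card's estimate, 1.23 Å in the calculation.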